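What the forecaster could see was a pair of drawn structures, the list of bonds that change, the level and the medium; what it could not see was any number from the calculation. A synthetic chemist looking at the same two drawings starts from the same place. The starting ketone is `[CH:6]#[C:3][C:1](=O)[CH2:8]C(C)=O`. Its carbonyl carbon C1 carries the alkyne on one side, through the internal carbon C3, with C6 as the terminal carbon. On the other side C1 carries the methylene carbon C8, and C8 bears an acetyl group. The product is `CC(=O)[CH2:8][c:3]1[cH:6][c:1]1=O`. There C1, C3 and C6 make a three-membered ring, C1 keeps its oxygen, and C8 is attached to C3 with its acetyl group still on it. Reading across the two drawings, C8-C1 breaks, C8-C3 forms and C1-C6 forms. The acetonyl group therefore moves from the carbonyl carbon to the internal alkyne carbon, and the terminal alkyne carbon ends up bonded to the carbonyl carbon.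

The forecaster reasoned that the new small ring should make the step clearly uphill. It argued that a saturated carbon should be a poor migrator compared with hydrogen or aryl. It expected the alkyne carbons to bend strongly to form the ring. From these points the forecaster judged what the barrier would be. The forecaster inferred that this step should have a late transition state, one that would look like the product. It expected C1-C6 to be largely formed at that point. The forecaster pictured C8 bridging C1 and C3, with C8-C1 stretched and the new C8-C3 bond still long.

The first thing to settle is how high the climb is. Unless something else is named, an energy here is an electronic energy at ωB97M-V/def2-TZVP on geometries from B3LYP-D3(BJ)/def2-SVP in the gas phase, and a barrier is counted from the minimum at the reactant end of the path. The calculation locates the transition state for this shift, with a single imaginary frequency of 603i cm-1. With the saddle point and the minima on both sides kept as optimised at B3LYP-D3(BJ)/def2-SVP, the barrier in electronic energy above the minimum at the reactant end of the path in the gas phase comes to 62.6 kcal/mol at B3LYP-D3(BJ)/def2-SVP, 68.6 kcal/mol at M06-2X/def2-TZVP and 68.7 kcal/mol at ωB97M-V/def2-TZVP. The blind forecast of 62.0 kcal/mol for the barrier in electronic energy above the minimum at the reactant end of the path at ωB97M-V/def2-TZVP//B3LYP-D3(BJ)/def2-SVP in the gas phase came out 6.7 kcal/mol too low.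

With the height settled, the next thing to look at is the atoms in motion, beginning with the bond that receives the acetonyl group. The optimised structures have a C8-C3 distance of 1.48 Å at the product end of the path, and a C8-C3 distance of 2.09 Å at the transition state. The forecast of 2.05 Å for C8-C3 came out 0.04 Å too short, which counts as a hit. The ring-closing bond comes next. The three-membered ring ends with a C1-C6 distance of 1.43 Å at the product end of the path, and the optimised saddle structure has a C1-C6 distance of 2.56 Å at the transition state. The forecast of 1.65 Å for C1-C6 came out 0.91 Å too short. The breaking bond starts with a C8-C1 distance of 1.52 Å at the reactant end of the path and has reached a C8-C1 distance of 2.17 Å at the transition state.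

How far has each bond come? By bond order is meant the Wiberg bond order in the IAO basis, by charge the IAO charge, at B3LYP-D3(BJ)/def2-SVP. The calculation has C8-C3 with a bond order of 0.33 at the transition state, C1-C6 with a bond order of 0.09 and C8-C1 with a bond order of 0.28. The alkyne itself appears as C3-C6 with a bond order of 2.07. On the carbon that moves, the calculation has C8 with a charge of -0.34 e at the reactant end of the path and C8 with a charge of -0.35 e at the transition state. The carbonyl carbon has C1 with a charge of 0.37 e at the reactant end of the path and C1 with a charge of 0.48 e at the transition state. Now the vibration over the top: of the stretching of the three forming and breaking bonds in the imaginary mode, C8-C3 makes up 72%. The path runs in two stages through a single transition state, with no minimum between them. Along the path C8-C1 changes before C1-C6, and along the path C8-C3 changes before C1-C6. Put as progress, C8-C1 has made 72% of its change in bond order at the transition state, and C8-C3 has made 32% of its change in bond order. C1-C6 has made 6% of its change in bond order. The calculation also reports a synchronicity of 0.52 at the transition state. On average the three forming and breaking bonds stand at 37% of their change in bond order at the transition state. The blind forecast that the transition state would be late does not hold: this is an early transition state.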